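Notes to self on the ring fragmentation `OC[C@@H:1]1[O:6][CH2:9][CH2:3][CH2:5]1>>[CH3:9][CH:3]=[CH2:5].OC[CH:1]=[O:6]`. The reactant `OC[C@H:1]1[CH2:5][CH2:3][CH2:9][O:6]1` is a five-membered cyclic ether. C1 carries the hydroxymethyl group and is bonded to the ring oxygen O6 and to the ring carbon C5. O6 is bonded on its other side to the methylene carbon C9. C3 sits between C9 and C5 and bears H3. The products are `C=CC` and `O=CCO`.

Bookkeeping from the drawings: C3-H3 breaks, C1-C5 breaks and C9-O6 breaks, while C9-H3 forms. C5-C3 rises to a double bond, and C1-O6 rises to a double bond as well. The reacting atoms H3, C3, C5, C1, O6 and C9 make a ring of six at the transition state.

What would one say without a computer? The forecaster reasoned that the hydrogen comes off an unactivated methylene and that nothing in the reactant is weak. It reasoned that the only compensation is the two emerging pi bonds, so it expected an expensive cleavage of the kind usual for cyclic ether decompositions. The forecaster mistakenly thought that the hydroxymethyl oxygen, which a saturated carbon in fact keeps out of conjugation with C1, could donate to the developing carbonyl at C1 and help polarise C1-C5. It therefore expected C1-C5 to be further along than C3-H3 and to be stretched close to a broken bond. The hydrogen was expected to hang between C3 and C9, with C3-H3 somewhat stretched beyond a normal bond to hydrogen.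

The data set of Grambow, Pattanaik and Green gives the saddle point and the energies at ωB97X-D3/def2-TZVP: electronic energies in the gas phase, each side as the set optimised it, the molecules of a side together as one complex. Ours, at B3LYP-D3(BJ)/def2-SVP on the set's geometries, are the bond orders (Wiberg, IAO basis), the IAO charges and any energy named at that level. The set checked that the motion of the imaginary mode fits the bonds that change, and it reports no path followed down from the saddle point.

Now the geometry of the six-membered array. The calculation gives lengths of 1.30 Å for C9-H3 and 1.37 Å for C3-H3 and 1.72 Å for C1-C5 and 2.31 Å for C9-O6 at the transition state. For reference, the calculation gives C1-C5 at 1.53 Å in the reactant and C9-O6 at 1.42 Å. On the donor bond to hydrogen: the blind forecast of 1.35 Å for C3-H3 at the transition state is 0.02 Å shorter than the calculated value and counts as a hit. On the carbon-carbon bond: the forecast of 2.20 Å for C1-C5 is 0.48 Å longer than the calculated value.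

How far has each bond come? On the two ring bonds: C9-O6 has made 76% of its change in bond order, and C1-C5 has made 31% of its change in bond order. For the hydrogen: C3-H3 has made 57% of its change in bond order, and C9-H3 has made 51% of its change in bond order. On the pair that was compared: the blind forecast that C1-C5 would be further along than C3-H3 at the transition state does not hold: C3-H3 is further along than C1-C5 at the transition state. The ether bond stands out here: C9-O6 is further along than C3-H3 at the transition state. Where does the charge go at that bond? The calculation gives O6 with a charge of -0.42 e in the reactant and O6 with a charge of -0.62 e at the transition state. Overall, the four forming and breaking bonds have made 54% of their change in bond order on average, and the saddle point is central.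

Then the energies. The calculation gives a barrier above the reactant that comes to 92.7 kcal/mol. On that height: the blind forecast of 68.0 kcal/mol for the barrier lies 24.7 kcal/mol under the calculated value. Comparing the two sides, the calculation gives a reaction energy that comes to 25.2 kcal/mol. For the way back it gives a reverse barrier above the products' complex that comes to 67.5 kcal/mol.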